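A student asks: this azide and this alkyne can join in two ways, so how high is the barrier on each way, and what do the two transition states look like?

Let us begin with the drawings, patiently, atom by atom. The azide is `N#CC[N:5]=[N+:9]=[N-:3]`. Its chain runs N5, N9, N3: N5 carries the cyanomethyl group, N9 stands in the middle, and N3 is the bare terminal nitrogen. The alkyne is `CC(C)C[C:1]#[CH:7]`. Its C1 carries the isobutyl group, and C7 carries a hydrogen.

Now the fork. One way of joining them is the substituted carbon at terminal nitrogen path, drawn as `N#CC[N:5]=[N+:9]=[N-:3].CC(C)C[C:1]#[CH:7]>>CC(C)C[c:1]1[n:3][n:9][n:5](CC#N)[cH:7]1`. Here N5-C7 forms and N3-C1 forms. The product of this path, `CC(C)C[c:1]1[cH:7][n:5](CC#N)[n:9][n:3]1`, has C7 lying between C1 and N5 in the ring. The other way is the substituted carbon at substituted nitrogen path, drawn as `N#CC[N:5]=[N+:9]=[N-:3].CC(C)C[C:1]#[CH:7]>>CC(C)C[c:1]1[n:5](CC#N)[n:9][n:3][cH:7]1`. Here N5-C1 forms and N3-C7 forms. Its product, `CC(C)C[c:1]1[cH:7][n:3][n:9][n:5]1CC#N`, has the two groups on neighbouring ring atoms, C1 and N5. Each drawn product holds a ring of five atoms, and the two differ in the pairing of the ends.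

What would one guess from the structures alone? The forecaster reasoned that the substituted carbon at substituted nitrogen path would put the isobutyl and cyanomethyl chains side by side at the forming bond, and that this contact should cost energy. The forecaster reasoned that the cyanomethyl group would leave N3 as the end that most readily accepts electron density. It reasoned that C7 would carry the larger share of the alkyne's donor character, and, mistakenly, that the pairing of C7 with N5 and of C1 with N3 would suit both partners; matching donor end to acceptor end would instead pair C7 with N3. The forecaster expected that the substituted carbon at terminal nitrogen path would have the lower barrier.

Unless something else is named, barriers are counted from the separated molecules and given in electronic energy, in the gas phase, at ωB97M-V/def2-TZVP//B3LYP-D3(BJ)/def2-SVP. For the two barriers, the blind forecast that the substituted carbon at terminal nitrogen path would have the lower barrier does not hold: the barrier in electronic energy above the separated molecules at ωB97M-V/def2-TZVP//B3LYP-D3(BJ)/def2-SVP in the gas phase on the substituted carbon at terminal nitrogen path, 19.3 kcal/mol, and that on the substituted carbon at substituted nitrogen path, 18.9 kcal/mol, are about the same. Stated as a gap, the barrier in electronic energy above the separated molecules at ωB97M-V/def2-TZVP//B3LYP-D3(BJ)/def2-SVP in the gas phase of the substituted carbon at substituted nitrogen path and that of the substituted carbon at terminal nitrogen path lie 0.4 kcal/mol apart, which counts as about the same. The substituted carbon at substituted nitrogen path and the substituted carbon at terminal nitrogen path lie too close to name a winner.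

Next, let us look inside each transition state and ask how far the new bonds have come. By bond order is meant the Wiberg bond order in the IAO basis, at B3LYP-D3(BJ)/def2-SVP. Take the path that joins C1 to N3. There, N5-C7 stands at 21% of its change in bond order at the transition state of the substituted carbon at terminal nitrogen path, and N3-C1 stands at 22% of its change in bond order. N3-C1 and N5-C7 are about equally far along at the transition state of the substituted carbon at terminal nitrogen path. The two forming bonds have made 22% of their change in bond order on average at the transition state of the substituted carbon at terminal nitrogen path.

Now the path that joins C1 to N5. N5-C1 stands at 20% of its change in bond order at the transition state of the substituted carbon at substituted nitrogen path, and N3-C7 stands at 24% of its change in bond order. The two forming bonds have made 22% of their change in bond order on average.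

Set the two side by side, and the question becomes how the paths compare at the saddle point. The mean share of their change in bond order that the two forming bonds have made at the transition state of the substituted carbon at terminal nitrogen path, 22%, and that at the transition state of the substituted carbon at substituted nitrogen path, 22%, are about the same. The transition state is early in both paths. How evenly do the two forming bonds share the work on each path? The synchronicity at the transition state of the substituted carbon at terminal nitrogen path, 0.98, is larger than that at the transition state of the substituted carbon at substituted nitrogen path, 0.90.

What remains is the far end of each path, once the ring has closed. Here, the reaction energy in electronic energy between the separate, relaxed molecules of the two sides at ωB97M-V/def2-TZVP//B3LYP-D3(BJ)/def2-SVP in the gas phase on the substituted carbon at terminal nitrogen path, -73.6 kcal/mol, and that on the substituted carbon at substituted nitrogen path, -74.2 kcal/mol, are about the same.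

For the two barriers once again, the barrier in electronic energy above the separated molecules at B3LYP-D3(BJ)/def2-SVP in the gas phase on the substituted carbon at terminal nitrogen path, 13.6 kcal/mol, and that on the substituted carbon at substituted nitrogen path, 12.9 kcal/mol, are about the same.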